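`C[C:3](C)=[S+:2][O-:7].c1ccc([C:6]#[CH:9])nc1`

How far along its path does the saddle point of this step lie, and where does that stand among steps of its kind?

Let us start with the ring of atoms in which the bonds change. At the saddle point the reacting atoms form a ring of five: C3, S2, O7, C6 and C9, with C9 joined back to C3. The reaction as drawn runs `C[C:3](C)=[S+:2][O-:7].c1ccc([C:6]#[CH:9])nc1>>C[C:3]1(C)[S:2][O:7][C:6](c2ccccn2)=[CH:9]1`. As drawn, from left to right, this step is a 1,3-dipolar cycloaddition of a sulfine (a thiocarbonyl oxide) to an alkyne.

Now take the two molecules in turn. The sulfine is `C[C:3](C)=[S+:2][O-:7]`. Its chain of three reacting atoms runs from C3 through S2 to O7. C3 is double-bonded to S2 and carries two methyl groups. S2 bears a positive formal charge, and O7, singly bonded to S2, bears a negative one.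

The alkyne is `c1ccc([C:6]#[CH:9])nc1`. Its triple bond joins C6 and C9. C9 is the terminal carbon and carries one hydrogen. C6 carries a pyridine ring, attached through the ring carbon that stands next to the ring nitrogen. So the pyridine nitrogen lies close to one of the reacting atoms, though it is itself outside the ring of reacting atoms.

Next, look at what must happen to the bonds. Two new bonds form, and they link the ends of the sulfine chain to the two alkyne carbons. C3-C9 forms between the carbon with the two methyl groups and the carbon with the hydrogen. O7-C6 forms between the oxygen and the carbon with the pyridine ring. C3-S2 drops to a single bond, and C9-C6 drops to a double bond. No bond is drawn as breaking.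

The product is `C[C:3]1(C)[S:2][O:7][C:6](c2ccccn2)=[CH:9]1`, a neutral molecule with no formal charges left on S2 or O7. Its five-membered ring contains sulfur bonded directly to oxygen. In that ring C3 has four single bonds: to its two methyl groups, to S2 and to C9. C9 still carries its hydrogen, and C6 still carries the pyridine ring, with O7 as its new neighbour.

Counted from the complex of the two partners, the energies are electronic, at B3LYP-D3(BJ)/def2-SVP in the gas phase; how far a bond has come is measured by the share made of its change in Wiberg bond order from end to end of the path. 21.8 kcal/mol up to the saddle point, -49.6 kcal/mol from end to end of the path. The saddle point has C3-C9 at 2.08 Å (bond order 0.41) and O7-C6 at 2.42 Å (bond order 0.20). At the saddle point the two forming bonds have come 30% of their way on the mean; its class, 405 steps computed alike, has a median of 30%, with eight of ten from 28% to 31%: this step lies at that median. Cut in two at their median reaction energy, -57.5 kcal/mol, these steps part so: the more downhill half has its saddle points at a median of 29%, the other half at 30%: in this class the two halves do not part clearly; this step is of the less downhill half. Beside two other classes computed alike, from the most downhill on, each with its median reaction energy and the median of how far the bonds have come at its saddle points: this step's own class, 405 steps: -57.5 kcal/mol, 30%; 174 steps of the kind a 6 pi electrocyclic ring closure: -22.7 kcal/mol, 40%; 32 steps of the kind a [2+2] cycloreversion of a cyclobutanone to a ketene and an alkene: +22.7 kcal/mol, 52%. Oxidised sulfur needs a larger basis than def2-SVP. On the same geometries the more reliable ωB97M-V/def2-TZVP gives this step a barrier of 28.9 kcal/mol and a reaction energy of -42.0 kcal/mol. At ωB97M-V/def2-TZVP the median reaction energy for this step's class would be about -50 kcal/mol in place of -57.5 kcal/mol.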